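Groups at the reacting atoms in `[H]/N=[C:7](/N)[CH2:6][CH2:2][N:4](C)N>>[CH2:6]=[CH2:2].[H]/N=[C:7](/N)[N:4](C)N`, straight off the drawing: C7 carries an imine nitrogen and an amino group, and N4 carries a methyl group and an amino group. This step is classed by the bonds that change in it: a carbon-nitrogen bond forms, a carbon-carbon bond breaks, a carbon-nitrogen bond breaks and a carbon-carbon single bond becomes a double bond; the other members are steps that start from one molecule, taken from two public data sets and computed anew, that share this pattern. Of a structure only the changing bonds, and which of them have an atom in common, decide on membership; 10 non-hydrogen atoms is the largest member's size. The reactant is one open chain: an amidine whose carbon, C7, is joined through the two methylene carbons C6 and C2 to N4, the nitrogen of a hydrazine unit that carries the methyl group. C6 stands on C7, and C2 stands on N4. One molecule goes in and two come out. Two bonds break: C6-C7, which joins the amidine carbon to the chain, and C2-N4, which joins the chain to the hydrazine unit. One bond forms, N4-C7, between the two ends of the chain. C2-C6 rises to a double bond. At the saddle point the reacting atoms C2, C6, C7 and N4 form a ring of four atoms. New in the products are the double bond of ethene, `C=C`, and the N4-C7 bond of `[H]/N=[C:7](/N)[N:4](C)N`, a guanidine in which C7 bears three nitrogens and N4 bears the methyl group, the amino group and C7. Counted from the minimum at the reactant end of the path: electronic energies, gas phase, geometries from B3LYP-D3(BJ)/def2-SVP throughout. Between B3LYP/def2-SVP and B3LYP-D3(BJ)/def2-SVP this step's barrier moves by -2.1 kcal/mol: from 75.1 kcal/mol to 73.0 kcal/mol. Its class, 419 steps computed alike, has a median of -0.5 kcal/mol for that change, with eight of ten from -1.5 kcal/mol to +0.1 kcal/mol: this step lies under the lower end of that span. A small median move, -0.5 kcal/mol: the allowance is what to mind; what carries over to a next step computed alike is the barrier at B3LYP/def2-SVP plus the class's median, with an allowance of 1.0 kcal/mol, as an estimate of the barrier at B3LYP-D3(BJ)/def2-SVP: it held in eight of ten or more of these steps. With nothing added this step's barriers at B3LYP/def2-SVP and at B3LYP-D3(BJ)/def2-SVP lie 2.1 kcal/mol apart; with the median added the sum reads 74.6 kcal/mol and misses by 1.6 kcal/mol: outside the allowance. The 419 steps counted include this step.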